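Question: what barrier and what transition state belong to the step `CC(C)(C)OC(=O)[C@H]1C[C@H:4]2[N:9]=[N:5][C@@H:2]1[CH:7]=[N:3]2>>CC(C)(C)OC(=O)[C@H]1C[CH:4]=[N:3][CH:7]=[CH:2]1.[N:5]#[N:9]`?

Answer: the forecaster could see the structures, the bonds that change, the level and the medium, and it could see no number of the calculation.

The step drawn here, read from left to right, is a retro-Diels-Alder loss of dinitrogen from the bicyclic adduct of an azine and an alkene.

Read off the drawing, the reactant `CC(C)(C)OC(=O)[C@H]1C[C@@H:4]2[N:3]=[CH:7][C@H:2]1[N:5]=[N:9]2` has two bridgehead carbons, C2 and C4. Three bridges of two atoms each join them: the azo bridge of N5 and N9, the imine bridge of C7 and N3, and a carbon bridge made of a methylene and the ring carbon that bears the tert-butyl ester group. C2-N5 and N9-C4 break. N5-N9 rises to a triple bond and leaves as dinitrogen, `N#N`. C2-C7 rises to a double bond, C4-N3 rises to a double bond, and N3-C7 drops to a single bond. What remains is the six-membered ring of `CC(C)(C)OC(=O)[C@@H]1C=CN=CC1`.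

The forecaster reasoned that the loss of dinitrogen would be strongly driven by the stability of the departing gas and by the entropy gained. It reasoned that the transition state should therefore stand early on the path. The forecaster argued that C2 would draw on conjugation into the imine of C7 and N3, while C4 should find less help in the lone pair of N3. C2-N5 should therefore be longer than N9-C4 at the transition state, with both stretched beyond their starting lengths. The barrier should be one that mild heating could pass, with the entropic gain included.

Now the calculation, beginning with the geometry. The azo bridge is anchored by C2-N5 measuring 1.51 Å at the reactant end of the path and N9-C4 measuring 1.51 Å. The saddle point has C2-N5 measuring 1.87 Å at the transition state, and the forecast of 2.12 Å for C2-N5 came out 0.25 Å too long. Its partner bond appears as N9-C4 measuring 1.78 Å, and the forecast of 2.02 Å for N9-C4 came out 0.24 Å too long. C2-N5 at the transition state, 1.87 Å, is longer than N9-C4, 1.78 Å.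

The next question concerns the electrons shared in these bonds. By bond order is meant the Wiberg bond order in the IAO basis, by charge the IAO charge, at B3LYP-D3(BJ)/def2-SVP. The saddle point carries C2-N5 with a bond order of 0.56 at the transition state and N9-C4 with a bond order of 0.60. The departing nitrogen unit stands with N5-N9 with a bond order of 2.33. Around the remaining ring stand C2-C7 with a bond order of 1.26, C4-N3 with a bond order of 1.26 and N3-C7 with a bond order of 1.58.

How far have the two breaking bonds come? C2-N5 has covered 41% of the way to its product bond order, and N9-C4 has covered 36% of the way to its product bond order. On average the two breaking bonds stand at 38% of their change in bond order. At the transition state, C2-N5 and N9-C4 are about equally far along, and the step has a synchronicity of 0.94 at the transition state. The path has a single stage. As to the place of the saddle point on that path, the blind forecast that the transition state would be early holds: this is an early transition state.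

Last come the energies. Unless something else is named, an energy here is a free energy (low modes after Grimme, 1 atm) at PBE0-D3(BJ)/def2-TZVP on geometries from B3LYP-D3(BJ)/def2-SVP in the gas phase, and a barrier is counted from the reactant at its lowest located minimum. The whole step has a reaction energy in free energy (low modes after Grimme, 1 atm) between the separate, relaxed molecules of the two sides at PBE0-D3(BJ)/def2-TZVP//B3LYP-D3(BJ)/def2-SVP in the gas phase that comes to -41.6 kcal/mol. For the height of the saddle point, the calculation gives a barrier in free energy (low modes after Grimme, 1 atm) above the reactant at its lowest located minimum at PBE0-D3(BJ)/def2-TZVP//B3LYP-D3(BJ)/def2-SVP in the gas phase that comes to 8.1 kcal/mol. The blind forecast of 26.0 kcal/mol for the barrier in free energy (low modes after Grimme, 1 atm) above the reactant at its lowest located minimum at PBE0-D3(BJ)/def2-TZVP//B3LYP-D3(BJ)/def2-SVP in the gas phase came out 17.9 kcal/mol too high. For steps of this kind the more reliable ωB97M-V/def2-TZVP puts the reaction energy about 7 kcal/mol lower than PBE0-D3(BJ)/def2-TZVP does, which would make it about -49 kcal/mol in free energy for this step.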